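I start with the drawing: `CC[C:9]#[N+:8][CH2-:3].CC[C:2]#[CH:6]>>CC[C:9]1=[N:8][CH2:3][CH:6]=[C:2]1CC`. The left partner is `[CH2-:3][N+:8]#[C:9]CC`. Its C9 carries an ethyl group and is bonded to N8. Its C3 is a bare methylene end, also bonded to N8. The alkyne is `[CH:6]#[C:2]CC`. Its C6 is the terminal carbon and carries one hydrogen. Its C2 carries the second ethyl group. Two bonds form, C9-C2 and C3-C6. I write the product down: `CCC1=CCN=C1CC`. That ring has five atoms.

Now the one change. The methylthio member puts a methylthio group on C2 in place of the ethyl group: `C#CSC`. So the change sits right on an atom that gains a bond. Everything else stays as drawn.

What would that group do? The forecaster pictured the ylide as an electron-rich dipole. The forecaster reasoned that the addition should depend on how low the alkyne's empty orbital would lie. An ethyl group would raise that orbital slightly and would offer nothing to partial charge. A methylthio group should pull that orbital down and should narrow the gap to the ylide's filled orbital. Sulfur should also ease partial charge on C2. The forecaster concluded that the methylthio member would have the lower barrier and guessed a size for the gap.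

I need the convention for energies: unless the sentence names something else, read every energy as electronic energy at ωB97M-V/def2-TZVP on geometries from B3LYP-D3(BJ)/def2-SVP in the gas phase and every barrier as measured from the separated molecules. The blind forecast that the methylthio member would have the lower barrier holds: the barrier in electronic energy above the separated molecules at ωB97M-V/def2-TZVP//B3LYP-D3(BJ)/def2-SVP in the gas phase for the methylthio member, 3.8 kcal/mol, is lower than that for the ethyl member, 8.5 kcal/mol. On the size of the gap, the blind forecast of 2.0 kcal/mol for the gap by which the methylthio member would lie below the other, both barriers taken in electronic energy above the separated molecules at ωB97M-V/def2-TZVP//B3LYP-D3(BJ)/def2-SVP in the gas phase, came out 2.7 kcal/mol too small. I write the difference down for the pair: the barrier in electronic energy above the separated molecules at ωB97M-V/def2-TZVP//B3LYP-D3(BJ)/def2-SVP in the gas phase of the methylthio member lies 4.7 kcal/mol below that of the ethyl member.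

Now I go to the transition states. The bond orders are of Wiberg's kind, in the IAO basis, at B3LYP-D3(BJ)/def2-SVP. The group stands on C2. The bond to ask about next is C9-C2. In the calculation, C9-C2 at the transition state of the methylthio member, 2.49 Å, is longer than that bond at the transition state of the ethyl member, 2.45 Å. I now hold each member's two new bonds side by side. C9-C2 at the transition state of the ethyl member, 2.45 Å, is shorter than C3-C6, 2.51 Å. C9-C2 at the transition state of the methylthio member, 2.49 Å, and C3-C6, 2.49 Å, are about the same. How far has each bond come in the ethyl member? C3-C6 and C9-C2 are about equally far along at the transition state of the ethyl member. Across the pair, the two members are about the same in the C3-C6 distance and the mean share of their change in bond order that the two forming bonds have made, all at the transition state. Where on the path do these saddle points stand? The transition state is early in both members. How evenly do the two bonds change? The synchronicity at the transition state of the ethyl member, 0.96, is larger than that at the transition state of the methylthio member, 0.88. Where does each reaction end? The reaction energy in electronic energy between the separate, relaxed molecules of the two sides at ωB97M-V/def2-TZVP//B3LYP-D3(BJ)/def2-SVP in the gas phase for the ethyl member, -96.4 kcal/mol, is higher than that for the methylthio member, -99.2 kcal/mol. One last look at the barriers: the barrier in electronic energy above the separated molecules at B3LYP-D3(BJ)/def2-SVP in the gas phase for the ethyl member, 6.1 kcal/mol, is higher than that for the methylthio member, 1.2 kcal/mol.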